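Question: what happens along the path of `C/[N:8]=[N+:2](\C)[N-:5]C1CC1.C1C[CH:6]=[CH:9]O1>>C[N:8]1[N:2](C)[N:5](C2CC2)[C@@H:6]2CCO[C@H:9]12`, where does its transition state lie, and in what order do the bonds change?

Answer: two bonds have to form, N8-C9 and N5-C6, and none is drawn as breaking. N8-N2 drops to a single bond, and C9-C6 drops to a single bond. The dipole `C/[N:8]=[N+:2](\C)[N-:5]C1CC1` is a chain of three nitrogen atoms with N2 in the middle. N2 carries a methyl group and the formal positive charge, N5 carries a cyclopropyl group and the formal negative charge, and N8 carries the other methyl group. The partner `[CH:6]1=[CH:9]OCC1` is a five-membered ring with one oxygen atom. C9 and C6 are its two doubly bonded carbons, and C9 is the one attached to the oxygen. N8 therefore ends up on the carbon that holds the oxygen, and N5 ends up on C6. In the drawn product `C[N:8]1[C@H:9]2OCC[C@H:6]2[N:5](C2CC2)[N:2]1C` a new five-membered ring holds N8, N2, N5, C6 and C9, it shares the C9-C6 bond with the oxygen ring, and no formal charge remains.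

As drawn, from left to right, this step is a 1,3-dipolar cycloaddition of an azimine to an alkene.

What follows is electronic energy at B3LYP-D3(BJ)/def2-SVP in the gas phase wherever nothing else is named, with each barrier counted from the complex of the two partners. The bond orders are of Wiberg's kind, in the IAO basis.

Where on the path does the transition state lie? The transition state comes at 46% of the stretch of the path in which the bonds change. Judged by how far the bond changes have come, the transition state is early. The reacting atoms form a ring of five atoms there, and the shape is endo: the rest of the alkene's ring, the ring that holds C9 and C6, points to the side of the dipole's middle atom, N2.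

At this saddle point the atoms to look at are N8 and C9, then N5 and C6: at 46% of the stretch of the path in which the bonds change the electronic energy at B3LYP-D3(BJ)/def2-SVP in the gas phase is 22.4 kcal/mol above the complex of the two partners, with N8-C9 at 2.12 Å (bond order 0.39), N5-C6 at 2.15 Å (0.39). The climb to it comes out as a barrier of 22.4 kcal/mol in electronic energy above the complex of the two partners at B3LYP-D3(BJ)/def2-SVP in the gas phase. Beside it stands a barrier of 26.2 kcal/mol in electronic energy above the complex of the two partners at ωB97M-V/def2-TZVP//B3LYP-D3(BJ)/def2-SVP in the gas phase.

Do N5-C6 and N8-C9 change together or one after the other? Along the path N5-C6 and N8-C9 change together. Along the path the bonds change in one stage. N5-C6 is half changed at 53% of the stretch of the path in which the bonds change, and N8-C9 is half changed at 56% of that stretch.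

Past the saddle point, the same two pairs of atoms, N8 with C9 and N5 with C6, are the ones to read again: at 98% of the stretch of the path in which the bonds change the electronic energy at B3LYP-D3(BJ)/def2-SVP in the gas phase is 16.4 kcal/mol below the complex of the two partners, with N8-C9 at 1.53 Å (bond order 0.95), N5-C6 at 1.57 Å (0.93).

The point at 98% of that stretch is not the path's end: its energy stands 9.2 kcal/mol above the minimum at the product end of the path. For the whole step the calculation gives a -25.6 kcal/mol reaction energy in electronic energy between the minima at the two ends of the path at B3LYP-D3(BJ)/def2-SVP in the gas phase.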